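Student: Where along its path does this reaction between `CC(C)=C(C)N` and `C=C(C)C` change its bonds, and how high is the climb?

Start with what the drawings show. In `C[C:5](C)=[C:2](N)[CH3:7]` the carbon C5 carries two methyl groups and is doubly bonded to C2. C2 carries the amino group and the methyl carbon C7, and H7 is one of the hydrogens on C7. In `C[C:1](C)=[CH2:4]` the carbon C1 also carries two methyl groups, and its double-bond partner C4 is a plain methylene end. The product is `C[C:1](C)([CH3:4])[C:5](C)(C)[C:2](N)=[CH2:7]`. Two bonds form: C4-H7 forms and C5-C1 forms. One bond breaks: C7-H7 breaks. Around them, C2-C7 rises to a double bond, C5-C2 drops to a single bond, and C1-C4 drops to a single bond. The reacting atoms C1, C4, H7, C7, C2 and C5 make up a ring of six atoms at the transition state.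

What would one expect from the drawings alone? The forecaster reasoned that the amino group on C2 should make C5 the attacking end of its alkene. It thought that the new carbon-carbon link would join two carbons that each end up with four carbon neighbours, and that the second alkene would offer no group to pull electrons toward itself. The forecaster concluded that the barrier should lie above that of an ene reaction with an activated partner. The forecaster expected the hydrogen to move while the two carbons were still apart, so that C7-H7 would change before C5-C1. It also judged that the transition state would be late. The forecaster pictured a single passage that would need no hidden intermediate.

Now walk the path. Two conventions come beforehand: bond orders are Wiberg bond orders in the IAO basis, and what follows is electronic energy at B3LYP-D3(BJ)/def2-SVP in the gas phase wherever nothing else is named, with each barrier counted from the complex of the two partners.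

Look at a point on the way up and ask where H7 stands between its two carbons and how close C5 and C1 have come: at 25% of the stretch of the path in which the bonds change the electronic energy at B3LYP-D3(BJ)/def2-SVP in the gas phase is 27.9 kcal/mol above the complex of the two partners, with C4-H7 at 1.74 Å (bond order 0.13), C5-C1 at 2.46 Å (0.14), C7-H7 at 1.13 Å (0.80).

Next, find the top. In the calculation, the transition state lies at 41% of the stretch of the path in which the bonds change. There the hydrogen sits between its two carbons, and C7-H7 and C4-H7 are about equally far along at the transition state. The height of that point is a barrier in electronic energy above the complex of the two partners at B3LYP-D3(BJ)/def2-SVP in the gas phase that comes to 38.1 kcal/mol. On the same geometry, a second level yields a barrier in electronic energy above the complex of the two partners at ωB97M-V/def2-TZVP//B3LYP-D3(BJ)/def2-SVP in the gas phase that comes to 45.5 kcal/mol. As to the height, the blind forecast of 40.0 kcal/mol for the barrier in electronic energy above the complex of the two partners at B3LYP-D3(BJ)/def2-SVP in the gas phase was 1.9 kcal/mol too high, which counts as a hit. The blind forecast that the transition state would be late does not hold: judged by how far the bond changes have come, the transition state is central.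

What about the sequence of the bond changes? For the breaking bond, C7-H7 reaches half of its change at 40% of the stretch of the path in which the bonds change, and for the carbon-carbon bond, C5-C1 reaches half of its change at 47% of that stretch. On the question of sequence, the blind forecast that C7-H7 would change before C5-C1 along the path has the numbers leaning in its favour: they put C7-H7 ahead, though not by enough on every measure for a firm call. Regarding the form of the path, the forecast that the path would run in one stage holds: the path runs in one stage.

Finally, look at the product end of the stretch and check the same three bonds again: at 100% of the stretch of the path in which the bonds change the electronic energy at B3LYP-D3(BJ)/def2-SVP in the gas phase is 6.7 kcal/mol above the complex of the two partners, with C4-H7 at 1.10 Å (bond order 0.92), C5-C1 at 1.82 Å (0.85), C7-H7 at 2.06 Å (0.04).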